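What does the barrier of this step come to in two kinds of calculation, and what do I allow for on a next step of its kind?

Let us start from the structures, `CC(=O)[N-:7][N+:3](C)=[CH2:2].CCC[CH:8]=[CH2:4]>>CCC[C@H:8]1[N:7](C(C)=O)[N:3](C)[CH2:2][CH2:4]1`, and look at which groups sit on or next to the reacting atoms. The step drawn here, read from left to right, is a 1,3-dipolar cycloaddition of an azomethine imine to an alkene.

In `[CH2:2]=[N+:3](C)[N-:7]C(C)=O`, N7 carries the negative formal charge and bears an acetyl group, whose carbonyl carbon is bonded directly to it. N3, bonded to N7, carries the positive formal charge and bears a methyl group. N3 is also double-bonded to C2, a methylene end with two hydrogens and no other substituent. The three atoms C2, N3 and N7 form a chain, with N3 in the middle and C2 and N7 at its ends.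

The other partner, `[CH2:4]=[CH:8]CCC`, has its double bond between C4 and C8. C4 is a methylene end, and C8 bears one hydrogen and a propyl chain.

Two bonds form. C2-C4 is a new bond between the two methylene ends, and N7-C8 is a new bond between the nitrogen with the acetyl group and the carbon with the propyl chain. C2-N3 drops to a single bond, and C4-C8 drops to a single bond.

The product, `CCC[C@@H:8]1[CH2:4][CH2:2][N:3](C)[N:7]1C(C)=O`, has a new saturated five-membered ring with two adjacent nitrogens and no formal charges. Its nitrogens keep the acetyl and methyl groups, and C8, which bears the propyl chain and one hydrogen, is the stereocentre as drawn.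

On geometries from B3LYP-D3(BJ)/def2-SVP throughout: electronic energies in the gas phase, with barriers from the separated molecules. 6.5 kcal/mol at B3LYP-D3(BJ)/def2-SVP, 12.0 kcal/mol at ωB97M-V/def2-TZVP: this step's barrier moves by +5.5 kcal/mol between the two. Over 95 steps of the class, computed alike, that change has a median of +5.7 kcal/mol; its middle eight tenths run from +5.0 kcal/mol to +7.1 kcal/mol: this step lies inside that span. What to allow for on a next step of this class computed alike: 1.4 kcal/mol around the barrier at B3LYP-D3(BJ)/def2-SVP with the class's median added, as in eight of ten or more of these steps. On this step itself 6.5 kcal/mol with the median added gives 12.2 kcal/mol, 0.2 kcal/mol from the 12.0 kcal/mol at ωB97M-V/def2-TZVP: within that allowance; taken as it is, the barrier at B3LYP-D3(BJ)/def2-SVP misses that at ωB97M-V/def2-TZVP by 5.5 kcal/mol; this step is one of the 95 steps counted.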